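Exam question: for the step `COc1ccc([C:7]#[N+:5][N-:2][C:6](OC)=[O:1])cc1>>COc1ccc(-[c:7]2[o:1][c:6](OC)[n:2][n:5]2)cc1`, where does the transition state lie, how high is the barrier, and how do length and bond order of the new bond run along the path?

Answer: the bond to be made is C7-O1, and no bond is drawn as breaking. As drawn, from left to right, this step is a ring closure of an N-acyl nitrile imine to a 1,3,4-oxadiazole. The ring closes through the carbonyl oxygen of the alkoxycarbonyl group on nitrogen, not through that group's alkoxy oxygen.

Read the structures next. In the reactant, C7 carries the methoxyphenyl ring and is triply bonded to N5. N5 is joined to N2, N2 is joined to C6, and C6 carries a methoxy group and the doubly bonded O1. The chain to be closed thus runs from C7 through N5, N2 and C6 to O1. The ring of the drawn product has five members. The methoxyphenyl ring stays on C7 and the methoxy group stays on C6 in the drawing.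

Throughout, by bond order is meant the Wiberg bond order in the IAO basis. In the drawn ring, C6-O1 drops to a single bond and N2-C6 gains double-bond character. C7-N5 goes from the triple bond of the reactant to a bond of the ring.

What remains open is the place of the transition state on the path, the height of the barrier and the state of the new bond at chosen points. As to the energies, barriers are counted from the minimum at the reactant end of the path; unless something else is named they are given in electronic energy, in the gas phase, at B3LYP-D3(BJ)/def2-SVP.

The atoms to look at are C7 and O1. Where does the transition state lie? The transition state lies at 34% of the stretch of the path in which the bonds change. How long is C7-O1 at that point, and what is its bond order? 34% into the stretch of the path in which the bonds change, the electronic energy at B3LYP-D3(BJ)/def2-SVP in the gas phase stands at 9.1 kcal/mol above the minimum at the reactant end of the path; C7-O1 is 2.23 Å long (bond order 0.22).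

How high is the barrier? The calculation gives a 9.1 kcal/mol barrier in electronic energy above the minimum at the reactant end of the path at B3LYP-D3(BJ)/def2-SVP in the gas phase. Beside it stands a 6.9 kcal/mol barrier in electronic energy above the minimum at the reactant end of the path at ωB97M-V/def2-TZVP//B3LYP-D3(BJ)/def2-SVP in the gas phase.

How far has the bond change come at the transition state? Judged by how far the bond change has come at the transition state, 19% (under 40% early, over 60% late), the transition state is early; the per cent of the stretch says where it lies on the way, which is another measure. Along the path the bonds change in one stage.

At what point of the stretch is the new bond between C7 and O1 half changed? C7-O1 is half changed at 62% of the stretch of the path in which the bonds change.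

And how do length and bond order of C7-O1 stand at a point on the far side of the transition state, with O1 and C7 now in the ring as drawn? 98% into the stretch of the path in which the bonds change, the electronic energy at B3LYP-D3(BJ)/def2-SVP in the gas phase stands at 14.5 kcal/mol below the minimum at the reactant end of the path; C7-O1 is 1.46 Å long (bond order 0.96). At 98% of that stretch the path is not yet at its end: the energy there lies 9.3 kcal/mol above the minimum at the product end of the path. Over the whole path the calculation finds a reaction energy of -23.8 kcal/mol in electronic energy between the minima at the two ends of the path at B3LYP-D3(BJ)/def2-SVP in the gas phase. This step's reaction energy is better taken from ωB97M-V/def2-TZVP, which on the same geometries gives -32.4 kcal/mol.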